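Bonds to make and break, straight from `C[C:7]#[N+:4][N-:1][C:2](c1ccccc1)=[CH2:9]>>C[C:7]1=[N:4][N:1]=[C:2](c2ccccc2)[CH2:9]1`: C7-C9 is the new bond.

The step drawn here, read from left to right, is a 1,5-electrocyclisation of an N-vinyl nitrile imine.

On the left stands an open-chain molecule with two formal charges, positive on N4 and negative on N1. C7 and N4 share a triple bond at one end of that charged pair, and C2 and C9 share a carbon-carbon double bond at the other. C7, N4, N1, C2 and C9 make up the chain, and the new bond joins its two ends.

On the right stands an uncharged five-membered ring with two adjacent nitrogens, two carbon-nitrogen double bonds and one methylene carbon.

Nothing is drawn as breaking outright; the drawn changes beyond the new bond are changes of bond order. C7-N4 drops from a triple to a double bond. N1-C2 rises to a double bond. C2-C9 drops to a single bond. The formal charges on N1 and N4 are gone on the product side.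

Now the substituents at the reacting atoms. C7, one end of the new bond, carries a methyl group. C9, the other end, is a bare methylene end with two hydrogens and becomes the ring methylene. C2 carries a phenyl group.

Each reaction energy is the difference between the reactant and the product, each at its lowest located minimum: what the product side has, less what the reactant side has; energies, geometries and harmonic frequencies alike come from B3LYP-D3(BJ)/def2-SVP, gas phase; the class is one in which one molecule becomes another. This step's reaction energy: -41.9 kcal/mol in electronic energy, -40.3 kcal/mol with zero-point energy; the correction is +1.6 kcal/mol. Zero-point energy is what vibrations hold even at absolute zero; the number of molecules stays the same, so no free motion is traded for vibration: the correction comes from vibrations that have grown stiffer or softer. Over 14,077 computed steps of every class in which one molecule becomes another (up to 26 non-hydrogen atoms), the middle one of the corrections is 0.0 kcal/mol; four in five stay between -0.9 kcal/mol and +1.8 kcal/mol; without a class to go by, the estimate is the electronic reaction energy itself, give or take 1.8 kcal/mol. The 133 steps counted for this class have their median correction at +1.5 kcal/mol, and four in five of the corrections lie between +1.2 kcal/mol and +1.7 kcal/mol; the step told here stands inside that range. With the class known, add 1.5 kcal/mol to a further step's electronic reaction energy to get the one with zero-point energy, with a margin of 0.3 kcal/mol (how far that range reaches from its median); neither margin says how accurate a reaction energy is at this level: each measures the spread of the correction. On this step the coarser rule adds nothing: -41.9 kcal/mol against -40.3 kcal/mol computed, 1.6 kcal/mol apart, inside the coarser rule's margin of 1.8 kcal/mol. With the class known, -41.9 kcal/mol plus 1.5 kcal/mol comes to -40.4 kcal/mol, which leaves 0.1 kcal/mol to the computed -40.3 kcal/mol, inside the class's margin of 0.3 kcal/mol; the nearer estimate is the class's. B3LYP-D3(BJ)/def2-SVP puts this step's electronic reaction energy too high: on the same geometries ωB97M-V/def2-TZVP gives -52.3 kcal/mol.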